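Look at the drawing before anything else. Here is the methoxy member as drawn: `CO/[CH:3]=[CH:4]/[CH:2]=[CH2:8].C[C:7]#[C:9]C#N>>CO[C@H:3]1[CH:4]=[CH:2][CH2:8][C:9](C#N)=[C:7]1C`. Which groups sit on the reacting atoms? C3 carries the methoxy group, C8 is a bare methylene end, C7 carries a methyl group and C9 carries the cyano group. Two bonds form, C8-C9 and C3-C7, while C2-C4 rises to a double bond, C2-C8 and C3-C4 drop to single bonds and C7-C9 drops from a triple to a double bond, and the product ring has six atoms. Now swap one group: the methyl member starts from `[CH2:8]=[CH:2]/[CH:4]=[CH:3]/C` and is otherwise the same. Where does the change sit? On C3 itself, an atom that gains a bond.

What would you forecast from the drawing alone? The forecaster reasoned that the cyano group makes the alkyne poor in electrons. The barrier should then fall as the diene grows richer in electrons. The oxygen lone pair of the methoxy group should be a strong donor to the diene. A methyl group would be only a weak donor. The forecaster concluded that the methoxy member would have the lower barrier, and it guessed a figure for the gap.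

Unless something else is named, barriers are counted from the separated molecules and given in electronic energy, in the gas phase, at ωB97M-V/def2-TZVP//B3LYP-D3(BJ)/def2-SVP. On the direction of the change, the blind forecast that the methoxy member would have the lower barrier holds: the barrier in electronic energy above the separated molecules at ωB97M-V/def2-TZVP//B3LYP-D3(BJ)/def2-SVP in the gas phase for the methoxy member, 22.4 kcal/mol, is lower than that for the methyl member, 23.6 kcal/mol. The blind forecast of 3.5 kcal/mol for the gap by which the methoxy member would lie below the other, both barriers taken in electronic energy above the separated molecules at ωB97M-V/def2-TZVP//B3LYP-D3(BJ)/def2-SVP in the gas phase, came out 2.3 kcal/mol too large. Going from the methyl group to the methoxy group on C3, the barrier in electronic energy above the separated molecules at ωB97M-V/def2-TZVP//B3LYP-D3(BJ)/def2-SVP in the gas phase of the methoxy member lies 1.2 kcal/mol below that of the methyl member.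

Now you open up the two transition states. By bond order is meant the Wiberg bond order in the IAO basis, by charge the IAO charge, at B3LYP-D3(BJ)/def2-SVP. Which bond do you ask about now? The changed group sits on C3, and C3-C7 is the new bond at that atom. The two members are about the same in the C3-C7 distance, the charge on C8, the charge on C9 and the charge on C7, all at the transition state. And the charge on C3 itself? The charge on C3 at the transition state of the methyl member, -0.10 e, is more negative than that at the transition state of the methoxy member, 0.09 e.

How evenly do the two new bonds form? Take each member on its own. C8-C9 at the transition state of the methyl member, 2.31 Å, and C3-C7, 2.32 Å, are about the same, and C3-C7 and C8-C9 are about equally far along at the transition state of the methyl member. C3-C7 at the transition state of the methoxy member, 2.33 Å, is longer than C8-C9, 2.23 Å, and C8-C9 and C3-C7 are about equally far along at the transition state of the methoxy member. And where on the path do these structures stand? The transition state is early in both members.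

Now the whole step: where does it end? The reaction energy in electronic energy between the separate, relaxed molecules of the two sides at ωB97M-V/def2-TZVP//B3LYP-D3(BJ)/def2-SVP in the gas phase for the methyl member, -62.0 kcal/mol, is lower than that for the methoxy member, -59.2 kcal/mol.

One distance remains to set across the pair, the new bond at the methylene end. C8-C9 at the transition state of the methoxy member, 2.23 Å, is shorter than that bond at the transition state of the methyl member, 2.31 Å. Does the barrier go along with that distance in this pair?

In this pair the lower barrier in electronic energy above the separated molecules at ωB97M-V/def2-TZVP//B3LYP-D3(BJ)/def2-SVP in the gas phase goes with the shorter C8-C9 distance at the transition state.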